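`c1ccc(-[c:2]2[cH:9][cH:4]o[cH:1]2)cc1.FC(F)C[CH:7]=[O:8]`

I have two bonds to make, C1-C7 and C4-O8, in `c1ccc(-[c:2]2[cH:9][cH:4]o[cH:1]2)cc1.FC(F)C[CH:7]=[O:8]>>FC(F)C[C@@H:7]1[C@H:1]2O[C@H:4]([CH:9]=[C:2]2c2ccccc2)[O:8]1`. Nothing is drawn as breaking outright. I read the partners next. The diene `c1ccc(-[c:2]2[cH:9][cH:4]o[cH:1]2)cc1` is a five-membered ring with one oxygen. C1 and C4 are the two carbons joined to that oxygen, and C2 carries the phenyl group. The heterodienophile `[O:8]=[CH:7]CC(F)F` is an aldehyde. C7 is its carbonyl carbon and O8 its oxygen, and a methylene links C7 to a carbon bearing two fluorines.

As drawn, from left to right, this step is a hetero-Diels-Alder reaction of a diene with a heterodienophile.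

Now the bookkeeping of the drawn bonds. C1-C2 drops to a single bond. C9-C4 drops to a single bond. C2-C9 rises to a double bond. C7-O8 drops to a single bond. C1 and C4 each end up bonded to the old ring oxygen and to one atom of the aldehyde, so a second ring closes across the old one.

At the saddle point the reacting atoms form a ring of six atoms, and the shape is endo. The saddle point and the minima on both sides were optimised at B3LYP-D3(BJ)/def2-SVP. Every other level here is a single point on those geometries.

So I have three questions. How high is the barrier at the level of the geometries? What do the two single points give? Which way does each differ, and by how much?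

I fix the convention now: the level is B3LYP-D3(BJ)/def2-SVP in the gas phase, the energies are given in electronic energy and a barrier is counted from the separated molecules, unless something else is named. I start at home, where the step carries a barrier of 18.4 kcal/mol at B3LYP-D3(BJ)/def2-SVP in the gas phase, in electronic energy, above the separated molecules. The first single point gives the step a barrier of 16.9 kcal/mol at PBE0-D3(BJ)/def2-TZVP//B3LYP-D3(BJ)/def2-SVP in the gas phase, in electronic energy, above the separated molecules. The second brings a barrier of 22.4 kcal/mol at ωB97X-D/def2-TZVP//B3LYP-D3(BJ)/def2-SVP in the gas phase, in electronic energy, above the separated molecules.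

Now I look at the two ends of the step, in the same order of levels. I begin with a 0.9 kcal/mol reaction energy at B3LYP-D3(BJ)/def2-SVP in the gas phase, in electronic energy, between the separate, relaxed molecules of the two sides. The first single point gives a -4.2 kcal/mol reaction energy at PBE0-D3(BJ)/def2-TZVP//B3LYP-D3(BJ)/def2-SVP in the gas phase, in electronic energy, between the separate, relaxed molecules of the two sides. The second gives a 0.3 kcal/mol reaction energy at ωB97X-D/def2-TZVP//B3LYP-D3(BJ)/def2-SVP in the gas phase, in electronic energy, between the separate, relaxed molecules of the two sides.

That leaves my last question, and I take the barriers one level at a time. With B3LYP-D3(BJ)/def2-SVP as the reference, PBE0-D3(BJ)/def2-TZVP//B3LYP-D3(BJ)/def2-SVP gives a barrier, counted from the separated molecules, that is 1.5 kcal/mol lower, in electronic energy in the gas phase. With B3LYP-D3(BJ)/def2-SVP as the reference, ωB97X-D/def2-TZVP//B3LYP-D3(BJ)/def2-SVP gives a barrier, counted from the separated molecules, that is 4.0 kcal/mol higher, in electronic energy in the gas phase. Outside that comparison, ωB97M-V/def2-TZVP gives this step a reaction energy of -2.8 kcal/mol on the same geometries. Whether the step is uphill or downhill therefore depends on the level.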